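Two bonds have to break in `O=[C:3]1[CH2:2][C@@:9](c2ccccc2)(c2ccc(Br)cc2)[O:5]1>>O=[C:3]=[O:5].Brc1ccc([C:9](c2ccccc2)=[CH2:2])cc1`: C2-C3 and C9-O5. The step drawn here, read from left to right, is a loss of carbon dioxide from a beta-lactone ([2+2] cycloreversion to an alkene).

The reactant is `O=[C:3]1[CH2:2][C@@:9](c2ccccc2)(c2ccc(Br)cc2)[O:5]1`, and its ring runs from C3 through C2, C9 and O5 back to C3, four atoms in all. C3 is the carbonyl carbon of the lactone: it carries the unlabelled oxygen by a double bond and is joined to C2 and to the ring oxygen O5. C2 is a methylene carbon, with two hydrogens and no other group, and it links C3 to C9. C9 is the fully substituted ring carbon. Beyond C2 and O5 it bears two aryl groups, a phenyl ring and a phenyl ring with bromine para to the point of attachment. These four different substituents make C9 a stereocentre as drawn.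

Loss of C2-C3 parts the methylene carbon from the carbonyl carbon, and loss of C9-O5 parts the ring oxygen from the diaryl carbon. The ring is thereby cut into two fragments, and no atom acquires a new neighbour. O5-C3 rises to a double bond, which leaves C3 bearing two doubly bound oxygens. C2-C9 rises to a double bond, which leaves C2 as a methylene end and C9 bearing the two aryl groups. The fragments are `O=C=O` and `C=C(c1ccccc1)c1ccc(Br)cc1`, and the alkene has no stereocentre. Neither aryl ring has a bond among those that change, and the bromine stays where it is drawn. The equation names these changes and gives no sequence among them.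

Counted from the reactant at its lowest located minimum: electronic energies, gas phase, geometries from B3LYP-D3(BJ)/def2-SVP throughout. From B3LYP-D3(BJ)/def2-SVP to B3LYP-D3(BJ)/def2-TZVP this step's barrier goes from 27.2 kcal/mol to 23.3 kcal/mol: by -3.9 kcal/mol. Its class, 166 steps computed alike, has a median of -3.1 kcal/mol for that change, with eight of ten from -3.9 kcal/mol to -2.3 kcal/mol: this step lies at the lower edge of that span. What to allow for on a next step of this class computed alike: 0.8 kcal/mol around the barrier at B3LYP-D3(BJ)/def2-SVP with the class's median added, as in eight of ten or more of these steps. On this step itself 27.2 kcal/mol with the median added gives 24.1 kcal/mol, 0.8 kcal/mol from the 23.3 kcal/mol at B3LYP-D3(BJ)/def2-TZVP: within that allowance. With the geometries unchanged, a better level, ωB97M-V/def2-TZVP, gives this step a barrier of 34.8 kcal/mol.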